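`COc1ccccc1[S@@:7]([CH2:9][CH:8]=[CH2:5])=[O:3]`

The bond to be made, C5-O3, and the bond to be broken, C9-S7, stand in this drawing: `COc1ccccc1[S@@:7]([CH2:9][CH:8]=[CH2:5])=[O:3]>>COc1ccccc1[S:7][O:3][CH2:5][CH:8]=[CH2:9]`. As drawn, from left to right, this step is a [2,3]-sigmatropic rearrangement of an allylic sulfoxide or selenoxide (the Mislow-Evans type). The reactant is a sulfoxide: S7 carries O3, an allyl chain through its methylene carbon C9, and a phenyl ring with a methoxy group on the ring carbon next to the one bonded to sulfur. The drawing gives S7 a defined configuration. Within the chain, C9 is bonded to C8, which bears one hydrogen, and C8 is double-bonded to the terminal methylene carbon C5. The product is an allyl sulfenate ester, in which S7 is bonded to O3 and the aryl ring, with no configuration drawn at sulfur. O3 stands between S7 and C5. S7-O3 drops to a single bond. C5-C8 drops to a single bond, and C8-C9 rises to a double bond, which makes C9 the terminal methylene carbon of the product. At the saddle point the reacting atoms form a ring of five atoms. A barrier is counted from the reactant at its lowest located minimum; the geometries are those optimised in the gas phase, and a solvent model enters by single-point energies on them; the barriers told here are electronic energies, all at B3LYP-D3(BJ)/def2-SVP. The barrier of this step is 12.4 kcal/mol in the gas phase, 14.9 kcal/mol in a conductor-like polarizable continuum model of acetonitrile: a change of +2.5 kcal/mol. Among the steps counted for the class, 157 in all, this change of medium moves the barrier by +2.8 kcal/mol in the median; +1.9 kcal/mol to +3.4 kcal/mol covers eight of ten steps; this step belongs to those counted and lies within that span. Should a further step of the class come up, the class's rule gives that step's barrier in the conductor-like model of acetonitrile as the one in the gas phase plus 2.8 kcal/mol; the margin on that is 0.9 kcal/mol (so far does the span reach from its median); such a margin leaves the continuum model's own error aside. Worked through for this step, 12.4 kcal/mol plus 2.8 kcal/mol equals 15.2 kcal/mol; the calculation in the conductor-like model of acetonitrile gives 14.9 kcal/mol, a distance of 0.3 kcal/mol, inside the margin; the barrier in the gas phase, left as it is, lies 2.5 kcal/mol from the value computed in the conductor-like model of acetonitrile. This step's gas-phase barrier is better taken from ωB97M-V/def2-TZVP, which on the same geometries gives 24.5 kcal/mol.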